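Let us start where the forecaster starts, with nothing but the two drawings on the board. The forecaster saw a migration within one molecule and expected the two ends of the path to be close in energy. We have `[H]/N=[CH:9]/[N:6](C)/[C:4](N)=[N:3]/[H]` on the left and `[H]/N=[CH:9]/[NH:3]/[C:4](N)=[N:6]/C` on the right. In the reactant C9 sits on N6, the nitrogen that also carries the methyl group, and N3 is the imine nitrogen with a hydrogen on it. In the product C9 sits on N3, and N6 keeps its methyl group as the imine nitrogen. Across the arrow the C9-N3 bond forms and the N6-C9 bond breaks. N3, C4, N6 and C9 are the reacting atoms, and they form a ring of four atoms at the transition state.

The forecaster reasoned that only hydrogen and methyl trade places between the amino and the imine site. From that near balance it expected the transition state to lie in the middle of the path. The forecaster pictured the lone pair on N3 attacking C9 while the electrons of the departing bond would return to N6. It thought that the amino group on C4 would ease the shift of electrons through C4. The forecaster judged that the small ring would be costly and that C9 would be a middling electrophile, and its guessed barrier should be read against those two thoughts. For the geometry it expected C9 to bridge the two nitrogens with two stretched and almost equal contacts.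

Now we turn to the optimised saddle point, bond by bond. For the new bond the calculation finds a C9-N3 distance of 1.70 Å at the transition state. On that bond, the forecast of 1.96 Å for C9-N3 is 0.26 Å longer than the calculated value. The bond that gives way shows an N6-C9 distance of 1.66 Å. The forecast of 1.92 Å for N6-C9 is 0.26 Å longer than the calculated value.

Next we ask how far each bond has come, and for that we need a convention: charges are IAO charges and bond orders are Wiberg bond orders in the IAO basis, at B3LYP-D3(BJ)/def2-SVP. At the saddle point C9-N3 has covered 55% of the way to its product bond order at the transition state, while N6-C9 has covered 43% of the way to its product bond order. We also note that on average the two forming and breaking bonds stand at 49% of their change in bond order. As for where the saddle point lies, the blind forecast that the transition state would be central holds: the transition state is central.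

That leaves the height of the climb. A word on the energies: what follows is electronic energy at ωB97M-V/def2-TZVP on geometries from B3LYP-D3(BJ)/def2-SVP in the gas phase wherever nothing else is named, with each barrier counted from the minimum at the reactant end of the path. The computed path has a 51.4 kcal/mol barrier in electronic energy above the minimum at the reactant end of the path at ωB97M-V/def2-TZVP//B3LYP-D3(BJ)/def2-SVP in the gas phase. For the height, the blind forecast of 30.0 kcal/mol for the barrier in electronic energy above the minimum at the reactant end of the path at ωB97M-V/def2-TZVP//B3LYP-D3(BJ)/def2-SVP in the gas phase lies 21.4 kcal/mol under the calculated value.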